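In `C/[N+:5]([CH2-:9])=[CH:7]\C.COC(=O)C[C:6]#[CH:3]>>COC(=O)C[C:6]1=[CH:3][C@H:7](C)[N:5](C)[CH2:9]1`, two bonds have to be made, C7-C3 and C9-C6. As drawn, from left to right, this step is a 1,3-dipolar cycloaddition of an azomethine ylide to an alkyne. Partner A is `[CH2-:9]/[N+:5](C)=[CH:7]/C`, which bears N5, C7 and C9, and partner B is `[CH:3]#[C:6]CC(=O)OC`, which bears C3 and C6. In partner A, N5 carries a formal positive charge and a methyl group, C9 is a methylene end with a formal negative charge, and C7 bears a methyl group and a hydrogen. In partner B, C3 is the terminal carbon with its hydrogen, and C6 carries the methylene group that leads to the ester group. C7-N5 drops to a single bond and C3-C6 drops to a double bond, and the product is a five-membered ring of N5, C7, C3, C6 and C9. What is open is how the two new bonds share the work: does one of them run ahead of the other, and which partner gives electrons to them?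

How far apart are the joining atoms at the saddle point? The reacting atoms form a ring of five atoms there, with C7-C3 at 2.50 Å and C9-C6 at 2.56 Å at the transition state. In the product, the two bonds show C7-C3 measuring 1.52 Å at the product end of the path and C9-C6 measuring 1.52 Å. How far has each bond come? By bond order is meant the Wiberg bond order in the IAO basis, by charge the IAO charge, at B3LYP-D3(BJ)/def2-SVP. The forming bonds show C7-C3 with a bond order of 0.19 at the transition state and C9-C6 with a bond order of 0.18, and on average the two forming bonds stand at 17% of their change in bond order. The saddle point also has C7-N5 with a bond order of 1.37, C3-C6 with a bond order of 2.67 and C9-N5 with a bond order of 1.31. Now the path as a whole. Along the path C7-C3 and C9-C6 change together, and at the transition state, C7-C3 and C9-C6 are about equally far along. The path runs in one stage. Where does the saddle point lie? The saddle point is early.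

Which partner gives electrons? The gap from the HOMO of partner A to the LUMO of partner B at B3LYP-D3(BJ)/def2-SVP, 3.9 eV, is smaller than the gap from the HOMO of partner B to the LUMO of partner A at B3LYP-D3(BJ)/def2-SVP, 7.6 eV. Partner A has given up 0.14 e of charge at the transition state, and partner B has taken up 0.14 e of charge at the transition state.

How high is the climb to this point, and where does the step end? Unless something else is named, an energy here is an electronic energy at PBE0-D3(BJ)/def2-SVP on geometries from B3LYP-D3(BJ)/def2-SVP in the gas phase and a barrier is counted from the complex of the two partners. The calculation gives a barrier of 1.1 kcal/mol at PBE0-D3(BJ)/def2-SVP//B3LYP-D3(BJ)/def2-SVP in the gas phase, in electronic energy, above the complex of the two partners. The step ends with a reaction energy of -87.1 kcal/mol at PBE0-D3(BJ)/def2-SVP//B3LYP-D3(BJ)/def2-SVP in the gas phase, in electronic energy, between the minima at the two ends of the path. For steps of this kind the more reliable ωB97M-V/def2-TZVP puts the reaction energy about 5 kcal/mol higher than PBE0-D3(BJ)/def2-SVP does, which would make it about -82 kcal/mol for this step.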